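`CCC[C:2]1=[C:7](C(F)(F)F)[C@H:1]2CC[C@@H:8]1[C:9]2=[O:6]>>CCC[C:2]1=[CH:8]CC[CH:1]=[C:7]1C(F)(F)F.[C-:9]#[O+:6]`

`COC(=O)[C:2]1=[C:7](C(F)(F)F)[C@@H:1]2CC[C@H:8]1[C:9]2=[O:6]>>COC(=O)[C:2]1=[CH:8]CC[CH:1]=[C:7]1C(F)(F)F.[C-:9]#[O+:6]`

Taken from left to right as drawn, the one reaction is a cheletropic loss of carbon monoxide from a cyclic ketone to a diene and so is the other.

The change from one member to the other is the group on C2: a propyl group in the propyl member, a methoxycarbonyl group in the methoxycarbonyl member. On the left-hand side of each reaction stands one molecule, a bridged bicyclic ketone. Its carbonyl carbon C9 carries O6 and forms a one-atom bridge between the bridgehead carbons C1 and C8. Another bridge is the carbon-carbon double bond C7-C2. On the right-hand side stand two molecules: a diene built on a six-membered ring, and carbon monoxide. Two bonds break, C1-C9 and C8-C9. C9 and O6 leave as carbon monoxide, and C9-O6, a double bond on the left, is a triple bond on the right. C1-C7 and C2-C8 each rise to a double bond, and C7-C2 drops to a single bond. The right-hand side joins no pair of atoms that is unbonded on the left. In both members the changed group is bonded to C2 on both sides of the reaction, so it sits on an atom whose bonds change. On the left, C2 is doubly bonded to C7 and singly bonded to C8; on the right, it is singly bonded to C7 and doubly bonded to C8. The group also stands next to C8, an atom that is bonded to C9 on the left, and on the right it sits on an inner carbon of the diene.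

Reaction energies are ranked with their signs, the more negative being the lower, and not ranked at 1.0 kcal/mol or less apart; the four reaction energies are electronic energies, computed at B3LYP-D3(BJ)/def2-SVP; either member's reaction energy is a difference between the separate, relaxed molecules of the two sides: right-hand side less left-hand side; structures are not part of the comparison: reactants and products are the gas-phase ones in both media. The propyl member's reaction energy in the gas phase amounts to 12.3 kcal/mol, the methoxycarbonyl member's to 9.7 kcal/mol; the methoxycarbonyl member's reaction energy is the lower of the two, by 2.6 kcal/mol. In a conductor-like polarizable continuum model of toluene the reaction energy of the propyl member is 13.5 kcal/mol and that of the methoxycarbonyl member 10.2 kcal/mol; the two differ by 3.3 kcal/mol, with the methoxycarbonyl member the lower. On paper, the methoxycarbonyl member's reaction forwards and the propyl member's backwards add up to an exchange, whose energy is the methoxycarbonyl member's reaction energy less the propyl member's. Between the gas phase and the conductor-like model of toluene the shifts in reaction energy are +1.2 kcal/mol for the propyl member, +0.5 kcal/mol for the methoxycarbonyl member; the difference reads -2.6 kcal/mol in the gas phase and -3.3 kcal/mol in the conductor-like model of toluene and so changes by 0.7 kcal/mol. For this class the count runs over 320 pairs, which draw on 264 reactions: the median shift of a reaction energy is 1.3 kcal/mol in size, the median change of a difference 0.2 kcal/mol; eight in ten differences change by 0.4 kcal/mol or less; ranking is possible in the gas phase for 192 pairs: in the conductor-like model of toluene the ranking comes out the same in 178, opposite in none, too close to call in 14; this pair was itself counted. Given a further pair from this class, no correction is applied: the difference in the gas phase is taken over in the conductor-like model of toluene, and eight times out of ten that misses by 0.4 kcal/mol or less; the lower member stays the lower in 178 of 192 pairs that can be ranked; single reaction energies are shifted at least twice as much, 1.3 kcal/mol against 0.2 kcal/mol in the median; the counts compare one setting with the other and give no verdict on the continuum model. This pair's own difference changes by 0.7 kcal/mol between the two settings, outside the rule's 0.4 kcal/mol; and the methoxycarbonyl member keeps the lower reaction energy from the gas phase to the conductor-like model of toluene.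

How often such an estimate holds was counted on some computed cases of the class; for further cases it may hold less often.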